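What is the barrier of the step drawn below, and how does its value depend on the level of theory and the medium?

The furan `CO[c:5]1[cH:8][cH:3]o[cH:1]1` carries a methoxy group on C5, and C5 is bonded to C1, which stands beside the ring oxygen; C3 is the other carbon on that oxygen, with C8 between C3 and C5. The imine `C/[N:6]=[CH:2]/c1ccncc1` has a methyl group on N6 and a pyridine ring on C2. The reaction as drawn is `CO[c:5]1[cH:8][cH:3]o[cH:1]1.C/[N:6]=[CH:2]/c1ccncc1>>CO[C:5]1=[CH:8][C@H:3]2O[C@@H:1]1[N:6](C)[C@H:2]2c1ccncc1`. The step drawn here, read from left to right, is a hetero-Diels-Alder reaction of a diene with a heterodienophile. C3-C2 and C1-N6 form, C8-C5 rises to a double bond, and C2-N6 drops to a single bond. The transition state is endo, and its reacting atoms form a ring of six atoms.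

The forecaster reasoned that the methoxy group would push electron density into the furan. It expected this push to be felt most at C1. The forecaster thought the pairing of C1 with N6 would be a mismatch that kept the transition state from profiting fully. The imine should be only weakly activated. The forecaster reasoned that a carbon-nitrogen double bond would be a less willing partner than an activated alkene, and it concluded that the barrier would be raised accordingly. For the whole step, the forecaster reasoned that two sigma bonds would replace two pi bonds. It expected the loss of the aromatic ring and the cost of the bridged bicycle to eat much of that gain, which would still leave the step downhill.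

The setting, unless another is named: electronic energy, ωB97M-V/def2-TZVP//B3LYP-D3(BJ)/def2-SVP, the gas phase, with a barrier measured from the separated molecules. The calculation gives a barrier of 25.8 kcal/mol above the separated molecules, in electronic energy at ωB97M-V/def2-TZVP//B3LYP-D3(BJ)/def2-SVP in the gas phase. The blind forecast of 27.0 kcal/mol for the barrier in electronic energy above the separated molecules at ωB97M-V/def2-TZVP//B3LYP-D3(BJ)/def2-SVP in the gas phase proved 1.2 kcal/mol too high, which counts as a hit.

Now the same geometries at other levels. Side by side, the barrier in electronic energy above the separated molecules in the gas phase, always with the saddle point and the minima on both sides as optimised at B3LYP-D3(BJ)/def2-SVP, comes to 22.1 kcal/mol at B3LYP-D3(BJ)/def2-SVP, 33.5 kcal/mol at B3LYP/6-31G(d), 26.1 kcal/mol at M06-2X/def2-TZVP, 24.1 kcal/mol at ωB97X-D/def2-SVP and 25.8 kcal/mol at ωB97M-V/def2-TZVP. Against the geometry's own level, from B3LYP-D3(BJ)/def2-SVP to ωB97X-D/def2-SVP//B3LYP-D3(BJ)/def2-SVP the barrier, counted from the separated molecules, rises by 2.0 kcal/mol; both barriers are in electronic energy in the gas phase. In the second comparison, from B3LYP-D3(BJ)/def2-SVP to M06-2X/def2-TZVP//B3LYP-D3(BJ)/def2-SVP the barrier, counted from the separated molecules, rises by 4.0 kcal/mol; both barriers are in electronic energy in the gas phase. In the third, from B3LYP-D3(BJ)/def2-SVP to B3LYP/6-31G(d)//B3LYP-D3(BJ)/def2-SVP the barrier, counted from the separated molecules, rises by 11.4 kcal/mol; both barriers are in electronic energy in the gas phase.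

Solvent is the remaining variation. At B3LYP-D3(BJ)/def2-SVP, in electronic energy, a conductor-like polarizable continuum model of toluene in place of the gas phase moves the barrier, counted from the separated molecules, by 0.5 kcal/mol: the two values count as about the same. In the other model of that solvent, at B3LYP-D3(BJ)/def2-SVP, in electronic energy, the SMD (solvation model based on density) continuum model of toluene in place of the gas phase moves the barrier, counted from the separated molecules, by 0.8 kcal/mol: the two values count as about the same. For the second solvent, at B3LYP-D3(BJ)/def2-SVP, in electronic energy, a conductor-like polarizable continuum model of acetonitrile in place of the gas phase moves the barrier, counted from the separated molecules, by 1.0 kcal/mol: the two values count as about the same. Its other model completes the set: at B3LYP-D3(BJ)/def2-SVP, in electronic energy, the SMD (solvation model based on density) continuum model of acetonitrile in place of the gas phase moves the barrier, counted from the separated molecules, by 0.6 kcal/mol: the two values count as about the same.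

What remains is where the step leads. The step comes with a reaction energy that comes to -8.9 kcal/mol between the separate, relaxed molecules of the two sides, in electronic energy at ωB97M-V/def2-TZVP//B3LYP-D3(BJ)/def2-SVP in the gas phase. The blind forecast of -9.0 kcal/mol for the reaction energy in electronic energy between the separate, relaxed molecules of the two sides at ωB97M-V/def2-TZVP//B3LYP-D3(BJ)/def2-SVP in the gas phase proved 0.1 kcal/mol too low, which counts as a hit. The path has a reaction energy that comes to -3.3 kcal/mol between the minima at the two ends of the path, in electronic energy at ωB97M-V/def2-TZVP//B3LYP-D3(BJ)/def2-SVP in the gas phase. The same path has a reaction energy that comes to 4.0 kcal/mol between the minima at the two ends of the path, in electronic energy at B3LYP-D3(BJ)/def2-SVP in the gas phase.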